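`C[C:1]1=[CH:8][CH2:11][C:5](Cc2ccccc2)=[CH:6][CH2:4]1`

H11-H4 has to be made, and H11-C11 and C4-H4 have to be broken, in this reaction: `C[C:1]1=[CH:8][CH2:11][C:5](Cc2ccccc2)=[CH:6][CH2:4]1>>C[c:1]1[cH:8][cH:11][c:5](Cc2ccccc2)[cH:6][cH:4]1.[H][H]`. As drawn, from left to right, this step is a loss of dihydrogen from a cyclohexa-1,4-diene to an arene.

The left side is one molecule, built on a six-membered carbon ring with two drawn double bonds, C8-C1 and C6-C5. Two ring carbons without a double bond, C11 and C4, separate these double bonds and stand opposite each other, three bonds apart whichever way round the ring one counts. C11 bears H11 and one further hydrogen, and its ring neighbours are C8 and C5. C4 bears H4 and one further hydrogen, and its ring neighbours are C1 and C6. C1 carries a methyl group, C5 carries a benzyl group, and C8 and C6 each carry one hydrogen.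

The right side is two molecules. One is a benzene ring with its methyl and benzyl groups opposite each other, and with one hydrogen each on C11 and C4. The other is dihydrogen, made of H11 and H4. Its two atoms come from two different ring carbons.

Electronic energies in the gas phase are used throughout; only the level of the energy changes: the geometries are those of B3LYP-D3(BJ)/def2-SVP; each reaction energy is taken between the separate, relaxed molecules of the two sides.

For this step the calculation gives a reaction energy of 1.2 kcal/mol at B3LYP-D3(BJ)/def2-SVP and of 3.8 kcal/mol at ωB97M-V/def2-TZVP: the reaction energy shifts by +2.6 kcal/mol.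

Within the class, over 117 counted steps, the median shift is +2.7 kcal/mol, with eight of ten between +2.3 kcal/mol and +3.5 kcal/mol; among those counted, this step lies inside that span.

For a further step of this class, the estimate of the reaction energy at ωB97M-V/def2-TZVP is the value at B3LYP-D3(BJ)/def2-SVP plus 2.7 kcal/mol; the margin is 0.8 kcal/mol (how far the span above reaches from its median); such a margin covers the move from one level to the other and says nothing of the error left at the second.

On this step: 1.2 kcal/mol plus 2.7 kcal/mol gives 3.9 kcal/mol; the value computed at ωB97M-V/def2-TZVP is 3.8 kcal/mol; 0.1 kcal/mol apart, inside the margin.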